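I start at the reactant end, with every bond still as drawn. The molecule is `C=CCOc1cccc(SC)c1`, and with labels on the reacting atoms it is `CSc1c[c:5]([O:3][CH2:4][CH:2]=[CH2:8])[cH:1][cH:9][cH:7]1`. I read it slowly. A benzene ring carries a methylthio group and an allyl ether. O3 sits on the ring carbon C5. O3 also holds the methylene carbon C4. C4 is joined to C2, and C2 is doubly bonded to the terminal carbon C8. Next to C5 in the ring stands C1, which bears a hydrogen. Beyond C1 come C9 and C7.

Now the product, `CSC1=C[C:5](=[O:3])[C@H:1]([CH2:8][CH:2]=[CH2:4])[CH:9]=[CH:7]1`. I compare atom by atom. C1 now carries the allyl chain through C8, so C1-C8 forms. O3 has let go of C4, so O3-C4 breaks. C5-O3 rises to a double bond, a ketone. C4-C2 rises to a double bond, while C2-C8 drops to a single bond. The allyl group has turned end for end. C1 has become a saturated carbon with four different neighbours, and the ring is now a cyclohexadienone.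

I count the atoms that carry the shift: C1, C5, O3, C4, C2, C8. That is the ring of six atoms at the transition state, and the calculation describes its shape as a boat. The bonds C1-C9 and C9-C7 lie outside that ring.

My questions are these. Where along the path does the transition state lie? Do C1-C8 and O3-C4 change together or one after the other? How high is the barrier?

I need conventions before any number. On bonding, by bond order is meant the Wiberg bond order in the IAO basis, by charge the IAO charge. On energies, what follows is electronic energy at B3LYP-D3(BJ)/def2-SVP in the gas phase wherever nothing else is named, with each barrier counted from the minimum at the reactant end of the path.

I walk forward to the top of the path and look at two things there, the gap between C1 and C8 and the gap between O3 and C4. In the calculation, 51% into the stretch of the path in which the bonds change, the electronic energy at B3LYP-D3(BJ)/def2-SVP in the gas phase stands at 35.9 kcal/mol above the minimum at the reactant end of the path; C1-C8 is 2.30 Å long (bond order 0.32), O3-C4 is 2.14 Å long (0.29). That leaves the location of the saddle point itself to be settled, and the transition state comes at 52% of the stretch of the path in which the bonds change.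

Next, the height. The path itself has a 35.9 kcal/mol barrier in electronic energy above the minimum at the reactant end of the path at B3LYP-D3(BJ)/def2-SVP in the gas phase. A single-point energy on the same geometries yields a 43.0 kcal/mol barrier in electronic energy above the minimum at the reactant end of the path at ωB97M-V/def2-TZVP//B3LYP-D3(BJ)/def2-SVP in the gas phase.

I go on toward the product end. What I want to see there is how close C8 has come to C1, and how much contact remains between O3 and C4. The computed path shows that 97% into the stretch of the path in which the bonds change, the electronic energy at B3LYP-D3(BJ)/def2-SVP in the gas phase stands at 20.5 kcal/mol above the minimum at the reactant end of the path; C1-C8 is 1.70 Å long (bond order 0.86), O3-C4 is 2.53 Å long (0.03).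

One question is still open, the sequence of the two bonds. I commit to the computed answer: along the path C1-C8 lags behind O3-C4.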